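What sits on the reacting atoms? The step as drawn is `C/[CH:7]=[CH:4]/CCC/[CH:2]=[C:5](\C(F)(F)F)[CH:1]=[CH2:8]>>C[C@H:7]1[CH2:8][CH:1]=[C:5](C(F)(F)F)[C@H:2]2CCC[C@@H:4]21`. C5 carries the trifluoromethyl group and stands between C1 and C2. C8 is a bare methylene end, C7 carries a methyl group, and C4 and C2 are linked by a chain of three methylene carbons. Two bonds form, C8-C7 and C2-C4. C1-C5 rises to a double bond, while C8-C1, C5-C2 and C7-C4 each drop to a single bond. The product as drawn holds a six-membered ring fused to a five-membered ring. As drawn, from left to right, this step is an intramolecular Diels-Alder reaction. The saddle point followed here is trans.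

How high should the barrier be, judged from the structures alone? The forecaster reasoned that the trifluoromethyl group would withdraw electrons from the diene unit. The forecaster thought the alkyl-substituted alkene would offer no strong donor-acceptor pairing. It concluded that little would pull the barrier down. It expected the cost to come from ordinary distortion and from closing the five-membered ring with a trans fusion. And how much energy should the whole step release? The forecaster reasoned that turning two pi bonds into two sigma bonds would be strongly exothermic. It expected the fused rings and the lost conjugation of the diene unit to take back a part of that.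

Before any energy can be trusted, the count itself must be fixed. Barriers are counted from the reactant at its lowest located minimum; unless something else is named they are given in electronic energy, in the gas phase, at ωB97M-V/def2-TZVP//B3LYP-D3(BJ)/def2-SVP. On that count the calculation arrives at a barrier of 24.8 kcal/mol in electronic energy above the reactant at its lowest located minimum at ωB97M-V/def2-TZVP//B3LYP-D3(BJ)/def2-SVP in the gas phase. The blind forecast of 29.0 kcal/mol for the barrier in electronic energy above the reactant at its lowest located minimum at ωB97M-V/def2-TZVP//B3LYP-D3(BJ)/def2-SVP in the gas phase was 4.2 kcal/mol too high.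

Where else can the count begin? The path has a starting point of its own, and it yields a barrier of 24.1 kcal/mol in electronic energy above the minimum at the reactant end of the path at ωB97M-V/def2-TZVP//B3LYP-D3(BJ)/def2-SVP in the gas phase.

What happens to the barrier when the geometries stay and the method of the energy changes? With the saddle point and the minima on both sides kept as optimised at B3LYP-D3(BJ)/def2-SVP, the barrier in electronic energy above the reactant at its lowest located minimum in the gas phase comes to 20.2 kcal/mol at B3LYP-D3(BJ)/def2-SVP, 22.7 kcal/mol at B3LYP-D3(BJ)/def2-TZVP, 23.6 kcal/mol at M06-2X/6-311+G(d,p), 24.8 kcal/mol at ωB97X-D/6-311+G(d,p) and 24.8 kcal/mol at ωB97M-V/def2-TZVP. How far does each change of method carry it? Taken one at a time, going from B3LYP-D3(BJ)/def2-SVP to B3LYP-D3(BJ)/def2-TZVP//B3LYP-D3(BJ)/def2-SVP, in electronic energy in the gas phase, raises the barrier, counted from the reactant at its lowest located minimum, by 2.5 kcal/mol. Next, going from B3LYP-D3(BJ)/def2-SVP to M06-2X/6-311+G(d,p)//B3LYP-D3(BJ)/def2-SVP, in electronic energy in the gas phase, raises the barrier, counted from the reactant at its lowest located minimum, by 3.4 kcal/mol. The last comparison is this one: going from B3LYP-D3(BJ)/def2-SVP to ωB97X-D/6-311+G(d,p)//B3LYP-D3(BJ)/def2-SVP, in electronic energy in the gas phase, raises the barrier, counted from the reactant at its lowest located minimum, by 4.6 kcal/mol.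

Where does the step lead? The path ends with a reaction energy of -41.9 kcal/mol in electronic energy between the minima at the two ends of the path at ωB97M-V/def2-TZVP//B3LYP-D3(BJ)/def2-SVP in the gas phase. The step also shows a reaction energy of -37.9 kcal/mol in electronic energy between the minima at the two ends of the path at B3LYP-D3(BJ)/def2-SVP in the gas phase. Its other count comes to a reaction energy of -41.2 kcal/mol in electronic energy between the separate, relaxed molecules of the two sides at ωB97M-V/def2-TZVP//B3LYP-D3(BJ)/def2-SVP in the gas phase. The blind forecast of -36.0 kcal/mol for the reaction energy in electronic energy between the separate, relaxed molecules of the two sides at ωB97M-V/def2-TZVP//B3LYP-D3(BJ)/def2-SVP in the gas phase was 5.2 kcal/mol too high.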